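`[H]/[N:7]=[C:3](\C)C/[N:5]=[CH:4]\O`

Let us start with the bonds. C3-N5 forms and C4-N7 forms, and those are the two new bonds of this step. The drawn double bond C3-N7 drops to a single bond, and the drawn double bond C4-N5 drops to a single bond as well. We write the whole change as `[H]/[N:7]=[C:3](\C)C/[N:5]=[CH:4]\O>>C[C:3]12C[N:5]1[CH:4](O)[NH:7]2`.

Now we read the reactant, `[H]/[N:7]=[C:3](\C)C/[N:5]=[CH:4]\O`. C3 carries a methyl group and a methylene group, and that methylene links C3 to N5. C4 carries the hydroxyl group. N7 keeps its hydrogen throughout. In the product `C[C:3]12C[N:5]1[CH:4](O)[NH:7]2`, C3, the methylene carbon and N5 make a ring of three atoms. C3, N5, C4 and N7 make a second ring, of four atoms, and the two rings share C3-N5.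

At the saddle point the reacting atoms form a ring of four atoms, namely C3, N5, C4 and N7.

What do we want to know? How high is the climb to that saddle point? And how does the number differ when other levels are applied to the same set of optimised structures, the saddle point with the minima on both sides?

We fix our convention: barriers are counted from the minimum at the reactant end of the path; unless something else is named they are given in electronic energy, in the gas phase, at B3LYP-D3(BJ)/def2-SVP.

At the geometry's own level we get a barrier of 61.6 kcal/mol in electronic energy above the minimum at the reactant end of the path at B3LYP-D3(BJ)/def2-SVP in the gas phase. For the energy between the two ends, the calculation finds a reaction energy of 41.3 kcal/mol in electronic energy between the minima at the two ends of the path at B3LYP-D3(BJ)/def2-SVP in the gas phase.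

We go on by name, and begin with the level that leaves out the dispersion term, which yields a barrier of 61.2 kcal/mol in electronic energy above the minimum at the reactant end of the path at B3LYP/def2-SVP//B3LYP-D3(BJ)/def2-SVP in the gas phase. As for the shift, set against B3LYP-D3(BJ)/def2-SVP, B3LYP/def2-SVP//B3LYP-D3(BJ)/def2-SVP moves the barrier, counted from the minimum at the reactant end of the path, by 0.4 kcal/mol, which counts as about the same, both in electronic energy in the gas phase. Its companion number is a reaction energy of 40.8 kcal/mol in electronic energy between the minima at the two ends of the path at B3LYP/def2-SVP//B3LYP-D3(BJ)/def2-SVP in the gas phase.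

Next on the board comes a barrier of 60.3 kcal/mol in electronic energy above the minimum at the reactant end of the path at M06-2X/def2-TZVP//B3LYP-D3(BJ)/def2-SVP in the gas phase. Here, set against B3LYP-D3(BJ)/def2-SVP, M06-2X/def2-TZVP//B3LYP-D3(BJ)/def2-SVP lowers the barrier, counted from the minimum at the reactant end of the path, by 1.3 kcal/mol, both in electronic energy in the gas phase. Beside it we write a reaction energy of 32.9 kcal/mol in electronic energy between the minima at the two ends of the path at M06-2X/def2-TZVP//B3LYP-D3(BJ)/def2-SVP in the gas phase.

The remaining single points come out as a barrier of 58.4 kcal/mol in electronic energy above the minimum at the reactant end of the path at ωB97M-V/def2-TZVP//B3LYP-D3(BJ)/def2-SVP in the gas phase. Between the ends of the path we note a reaction energy of 33.9 kcal/mol in electronic energy between the minima at the two ends of the path at ωB97M-V/def2-TZVP//B3LYP-D3(BJ)/def2-SVP in the gas phase. For the shift of the barrier, set against B3LYP-D3(BJ)/def2-SVP, ωB97M-V/def2-TZVP//B3LYP-D3(BJ)/def2-SVP lowers the barrier, counted from the minimum at the reactant end of the path, by 3.2 kcal/mol, both in electronic energy in the gas phase.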